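The bonds that have to be made and changed are named by the atom labels in `C[C:6](O)=[O:7].N[N:3]=[C:8]=O>>C[C:6]1(O)[O:7][C:8](=O)[N:3]1N`. The steps of one class all share one pattern of changing bonds between the same elements; in this step a carbon-nitrogen bond forms, a carbon-oxygen bond forms, a carbon-nitrogen double bond becomes a single bond and a carbon-oxygen double bond becomes a single bond; the members are steps that start from two molecules, taken from a public data set and computed anew. Of a structure only the changing bonds, and which of them have an atom in common, decide on membership; 9 non-hydrogen atoms is the largest member's size. One reactant is acetic acid, `C[C:6](O)=[O:7]`: C6 is its carboxyl carbon and bears a methyl group, a hydroxyl group and the doubly bonded oxygen O7. The other is an isocyanate, `N[N:3]=[C:8]=O`, in which N3 carries an amino group and is doubly bonded to C8, and C8 is also doubly bonded to an unlabelled oxygen. Two bonds form between the molecules. C6-N3 forms from the acid carbon to the isocyanate nitrogen, and O7-C8 forms from the acid's doubly bonded oxygen to the isocyanate carbon. C6-O7 drops to a single bond, and N3-C8 drops to a single bond. What is new in the product, `C[C:6]1(O)[O:7][C:8](=O)[N:3]1N`, is a ring of four atoms closed by C6-N3 and O7-C8. In it C6 bears the methyl group, the hydroxyl group, O7 and N3, all by single bonds; C8 bears O7, N3 and the doubly bonded oxygen outside the ring; N3 bears the amino group, C6 and C8. Counted from the separated molecules: electronic energies, gas phase, geometries from B3LYP-D3(BJ)/def2-SVP throughout. -1.6 kcal/mol: by so much this step's barrier moves from M06-2X/def2-TZVP, 24.7 kcal/mol, to ωB97M-V/def2-TZVP, 23.1 kcal/mol. The class's own record, 88 steps computed alike: a median move of -1.5 kcal/mol, eight of ten from -2.3 kcal/mol to -0.9 kcal/mol: this step lies inside that span. The barrier at ωB97M-V/def2-TZVP of a next step computed alike is estimated by its barrier at M06-2X/def2-TZVP with the class's median added, give or take 0.8 kcal/mol: of the steps counted, eight of ten or more bear that out. If nothing is added, this step's barrier at M06-2X/def2-TZVP is 1.6 kcal/mol off the one at ωB97M-V/def2-TZVP; adding the median gives 23.2 kcal/mol and leaves 0.1 kcal/mol: within the allowance. The 88 steps counted include this step.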